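In `C[N:1]=[C:3]=Nc1cccc(F)c1.[O:2]=[CH:9][OH:8]>>C[NH:1]/[C:3](=N/c1cccc(F)c1)[O:2][CH:9]=[O:8]`, which atoms carry the bonds to be made, N1-H8 and C3-O2, and the bond to be broken, O8-H8?

As drawn, from left to right, this step is an addition of a carboxylic acid to a carbodiimide over a ring of six, giving the O-acylisourea.

The carbodiimide is `C[N:1]=[C:3]=Nc1cccc(F)c1`. C3 is the central carbon of its chain, double-bonded to N1 and to a second nitrogen. N1 bears a methyl group, and the second nitrogen bears a phenyl group with fluorine meta to that nitrogen. The acid is formic acid, `[O:2]=[CH:9][OH:8]`. Its carbon C9 carries one hydrogen, the carbonyl oxygen O2 and the hydroxyl oxygen O8, and O8 holds H8. H8 passes from O8 to N1, and O2 bonds to C3. N1-C3 drops to a single bond. O2-C9 drops to a single bond, and C9-O8 rises to a double bond. In the product `C[NH:1]/[C:3](=N/c1cccc(F)c1)[O:2][CH:9]=[O:8]`, C3 carries O2, N1 and the nitrogen with the fluorinated phenyl group, N1 carries the methyl group and the former H8, and O2 carries the formyl group of C9 and O8.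

Each barrier stands above the separated molecules; barriers are told in electronic energy, at B3LYP-D3(BJ)/def2-SVP; no structure was relaxed in a solvent model: each such model acts on the gas-phase geometries as they are. For this step a barrier of 5.3 kcal/mol in a conductor-like polarizable continuum model of acetonitrile stands beside one of 6.1 kcal/mol in the SMD (solvation model based on density) continuum model of acetonitrile, and the shift is +0.8 kcal/mol. Across the 69 steps counted in this class, the same change of model shifts the barrier by +0.8 kcal/mol in the median, and by +0.5 kcal/mol to +1.2 kcal/mol in eight of ten; this step, itself not counted, lies within that span. If a further step of this class is in question, its barrier in the conductor-like model of acetonitrile plus 0.8 kcal/mol stands for the one in the SMD model of acetonitrile; the margin on that is 0.4 kcal/mol, the farthest that the span runs from its median; no error of a continuum model is in that margin, only the spread of the shift. Put to this step, the rule gives 5.3 kcal/mol plus 0.8 kcal/mol, or 6.1 kcal/mol: to the tenth the barrier computed in the SMD model of acetonitrile; with nothing added the gap would be 0.8 kcal/mol. For steps of this kind the more reliable ωB97M-V/def2-TZVP puts the gas-phase barrier about 6 kcal/mol higher than B3LYP-D3(BJ)/def2-SVP does.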